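What sits on the reacting atoms? In the reactant `CC1(N)[C:5]2(C)[N:9]=[CH:6][C:4]12C`, C4 and C5 each carry a methyl group. Both are also bonded to a quaternary carbon that bears a methyl group and an amino group, and these three carbons make a three-membered ring. C4 is bonded to C6, C6 is drawn with a double bond to N9, and N9 is bonded to C5. That closes a second, four-membered ring, which shares the C5-C4 edge with the small one.

Which bonds have to change? In the product `CC1(N)[C:5](C)=[N:9][CH:6]=[C:4]1C` the shared edge is gone: C5-C4 breaks. C4-C6 rises to a double bond, C6-N9 drops to a single bond, and C5-N9 rises to a double bond. What remains is one five-membered ring with two double bonds.

What would one expect from the drawings alone? The forecaster reasoned that the fused frame forbids the twist that such a ring opening normally uses, and it reasoned that this should add to the cost. The forecaster argued that the methyl groups on both carbons would support whatever radical or cationic character develops there. It expected the opening of the small fused ring and the new conjugated system to give a large release of energy. The forecaster concluded that these influences would leave a moderate barrier, and that the breaking bond should be stretched but not very long at the saddle point.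

How long is the breaking bond at the saddle point? The calculation gives C5-C4 at 1.99 Å at the transition state. On this distance: the forecast of 2.05 Å for C5-C4 came out 0.06 Å too long, which counts as a hit.

How far has the bonding changed there? A word on terms: by bond order is meant the Wiberg bond order in the IAO basis, by charge the IAO charge, at B3LYP-D3(BJ)/def2-SVP on the data set's geometries. The calculation gives C5-C4 with a bond order of 0.26 at the transition state, and C5-C4 has made 79% of its change in bond order. Around the ring it finds C4-C6 with a bond order of 1.38, C6-N9 with a bond order of 1.28 and C5-N9 with a bond order of 1.16. On where the saddle point stands between the two sides: the transition state is late.

How is the charge shared between the two carbons of the breaking bond? The calculation gives C4 with a charge of -0.14 e at the transition state and C5 with a charge of 0.34 e.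

How high is the barrier? On conventions: energies are given in electronic energy at B3LYP-D3/TZVP in the gas phase, unless something else is named, and a barrier is counted from the reactant as the data set optimised it on its own. The RGD1 data set reports no path followed from this saddle point at a DFT level; it assigned the saddle point to this reaction with a trained classifier; the energies, at B3LYP-D3/TZVP, are the set's own, and the bond orders and charges are ours, at B3LYP-D3(BJ)/def2-SVP on the set's geometries. For the ring opening the calculation gives a barrier of 21.5 kcal/mol in electronic energy at B3LYP-D3/TZVP in the gas phase (above the reactant as the data set optimised it on its own). On this height: the blind forecast of 23.0 kcal/mol for the barrier in electronic energy at B3LYP-D3/TZVP in the gas phase (above the reactant as the data set optimised it on its own) came out 1.5 kcal/mol too high, which counts as a hit.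

How do the two sides compare? The calculation gives a reaction energy of -48.9 kcal/mol in electronic energy at B3LYP-D3/TZVP in the gas phase (between the molecules of the two sides, each as the data set optimised it on its own). For the back reaction it gives a reverse barrier of 70.4 kcal/mol in electronic energy at B3LYP-D3/TZVP in the gas phase (above the product as the data set optimised it on its own).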